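Which bonds of the bicyclic adduct are gone and which are new on the product side of `CO[C:6]1=[CH:1][C@@H:4]2[O:2][C:3](=O)[C@H:5]1[C:10](C)=[C:7]2C>>CO[c:6]1[cH:1][cH:4][c:7](C)[c:10](C)[cH:5]1.O=[C:3]=[O:2]`?

As drawn, from left to right, this step is a retro-Diels-Alder loss of carbon dioxide from the bicyclic adduct of a 2-pyrone and an alkyne.

C4 and C5 are the two bridgehead carbons of the adduct, and each carries one hydrogen. C3, bonded to C5, bears a carbonyl oxygen and is also bonded to the bridge oxygen O2, which is bonded to C4. The carbon next to C5 on one side, C6, bears a methoxy group. C10, next to C5 on the other side, bears a methyl group, and so does C7, next to C4. The adduct has two carbon-carbon double bonds, C6-C1 and C10-C7.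

Two bonds break: C5-C3 and C4-O2. Atoms C3 and O2 and the carbonyl oxygen make up the carbon dioxide of the product side, and O2-C3, single in the adduct, rises to a double bond in that molecule. No bond forms between atoms that were unbonded in the adduct. The other product is a benzene ring bearing one methoxy group and two methyl groups, and its six ring atoms are C1, C4, C7, C10, C5 and C6. C5-C6, C5-C10, C1-C4 and C4-C7, drawn single in the adduct, gain double-bond character in that ring. C6-C1 and C10-C7, drawn double in the adduct, become ring bonds of the same benzene ring.

The class is one in which one molecule becomes two; both reaction energies are taken between the separate, relaxed molecules of the two sides, the reactant side's energy being taken off the product side's; a single level serves throughout, B3LYP-D3(BJ)/def2-SVP in the gas phase, for geometries and harmonic frequencies too. This step's reaction energy is -41.9 kcal/mol in electronic energy and -44.3 kcal/mol with zero-point energy: a correction of -2.4 kcal/mol. Zero-point energy is what vibrations hold even at absolute zero; where one molecule splits, some of its vibrations turn into translation and rotation of the two parts, which takes from the product side's zero-point energy. Across all classes, over 8,144 computed steps in which one molecule becomes two (none larger than 24 non-hydrogen atoms), around a median of -3.8 kcal/mol, four in five of the corrections lie from -5.0 kcal/mol to -2.4 kcal/mol; a step of an unknown class can go by this: take 3.8 kcal/mol off its electronic reaction energy, give or take 1.4 kcal/mol. The 367 steps counted for this class have their median correction at -2.1 kcal/mol, and four in five of the corrections lie between -2.4 kcal/mol and -1.6 kcal/mol; this step lies at the lower end of that range. With the class known, take 2.1 kcal/mol off a further step's electronic reaction energy to get the one with zero-point energy, with a margin of 0.5 kcal/mol, that range's farthest reach from its median; both margins are on the correction between the two kinds of energy, neither on the level's own error. For this step the coarser estimate is -45.7 kcal/mol, the computed value -44.3 kcal/mol: 1.4 kcal/mol away, inside the coarser rule's margin of 1.4 kcal/mol. By the class's rule the estimate is -41.9 kcal/mol less 2.1 kcal/mol, or -44.0 kcal/mol: a gap of 0.3 kcal/mol to the computed -44.3 kcal/mol, inside that rule's margin of 0.5 kcal/mol; of the two the class's rule lands nearer.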